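How high is the barrier for `C(C)([C@H](c1cc(-c2ccccc2O)nc(c1C#N)N)[NH2+:5][C@:4]([O-:11])(Oc1ccccc1)OC(C)(C)C)C.[c:1]1(=[O:9])[nH:8]cccc1>>c1cccc(O)c1-c1nc(N)c(C#N)c(c1)[C@@H](C(C)C)[NH:5][C@@:4](Oc1ccccc1)([OH:11])OC(C)(C)C.[n:8]1cccc[c:1]1[OH:9]`, and where do H8 and H5 sit at the saddle point?

At first sight of the structures, the forecaster pictured the pyridone as a bridge laid across the substrate. The step is a proton relay by way of 2-pyridone that turns a zwitterionic tetrahedral adduct into the neutral one.

Let us read the drawing slowly. In the substrate, O11 on C4 carries the negative charge, and N5 carries the positive charge along with H5. In the pyridone, N8 bears H8 and C1 bears O9 as a carbonyl oxygen. As drawn, O11-H8 and H5-O9 form, while N5-H5 and N8-H8 break. In the products O11 carries the former H8 and O9 carries the former H5, so the two charges of the substrate are gone.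

Now the reasoning made from those structures alone. The forecaster argued that such charge separation would be poorly stabilised in the gas phase. It reasoned that O11 would be the strongest base present. It expected the phenoxy and tert-butoxy oxygens on C4 to temper that basicity only somewhat. It judged that an electron-poor benzylic substituent would make N5 a good acid. The forecaster expected the reactants to lie held by two short, strong contacts, so that little motion would be needed to reach the transition state. It concluded that the barrier would be mostly the cost of an uneven reorganisation of charge.

The forecaster also expected the two proton transfers to be asynchronous. It reasoned that O11 would pull H8 over in the lead, since the pyridone proton should be fairly acidic and O11 strongly basic. H8 should then sit on O11 at a slightly elongated hydroxyl length. It expected H5-O9 to remain clearly stretched at the saddle, with H5 shared between N5 and O9.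

So to the calculation, one item after the other.

Energies and coordinates are those of OrbMol v2 (a neural network potential). Counting starts at the minimum on the reactant side, in gas-phase electronic energy; at the start of the path the molecules form one complex.

Begin with the height. The reactants face a 4.8 kcal/mol barrier. The blind forecast of 3.0 kcal/mol for the barrier lay 1.8 kcal/mol too low. The step also carries a reaction energy that comes to -3.9 kcal/mol from one end of the path to the other, where the products stay together as one complex. The barrier is counted from one arrangement and conformer of the partners, and a lower one is not ruled out.

Next, the geometry on either side of the saddle point. The pyridone in the reactants has N8-H8 measuring 1.05 Å at the reactant end, and the substrate has N5-H5 of length 1.05 Å at the start of the path. The products show O11-H8 of length 0.99 Å at the path's product end and an H5-O9 distance of 0.99 Å in the path's last minimum.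

Bond orders are of Wiberg's kind, by GFN2-xTB. For the two bonds that form, the saddle point shows O11-H8 with a bond order of 0.50 at the saddle and H5-O9 with a bond order of 0.20. For the two that break, it shows N5-H5 with a bond order of 0.68 and N8-H8 with a bond order of 0.36. The two carbon-oxygen bonds stand at C4-O11 with a bond order of 1.12 and O9-C1 with a bond order of 1.36.

Now take H8 in that one picture, which has N8-H8 measuring 1.35 Å at the saddle and an O11-H8 distance of 1.15 Å at the transition state. The forecast of 1.06 Å for O11-H8 turned out 0.09 Å too short.

For H5, the transition state has N5-H5 measuring 1.11 Å at the saddle point and an H5-O9 distance of 1.47 Å at the saddle point. The guess of 1.30 Å for H5-O9 lay 0.17 Å too short. The potential approximates ωB97M-V with def2-TZVPD. A correction fitted to DFT on steps of this kind lowered the energy of the saddle point by three tenths of a kcal/mol. Zero-point energy is not part of the electronic energies, and a hydrogen moves in this step.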